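`C[C:8](=O)[C@@H:7](N)[CH2:4]C`

The ring of four reacting atoms, C4, H4, C8 and C7, belongs to the saddle point of the reaction `C[C:8](=O)[C@@H:7](N)[CH2:4]C>>C/[CH:4]=[CH:7]\N.C[CH:8]=O`. A carbon-hydrogen bond forms, a carbon-carbon bond breaks, a carbon-hydrogen bond breaks and a carbon-carbon single bond becomes a double bond: this step and the other members of its class, steps that start from one molecule, taken from two public data sets and computed anew, share this pattern of bonds. The class takes in which changing bonds share an atom and leaves out all else in a structure; in size the members go up to 10 non-hydrogen atoms. The reactant is an open-chain amino ketone, a single molecule in which the carbonyl group stands next to a carbon bearing an amino group. C8 is the carbonyl carbon: it carries the oxygen and a methyl group and is bonded to C7. C7 is the stereocentre of the chain; besides C8 and C4 it bears the amino group and one hydrogen. C4 is a methylene carbon, bonded to C7 and to a methyl group, and H4 is one of its two hydrogens. Four bonds change among these atoms. C7-C8 breaks, which cuts the chain between the carbonyl carbon and the carbon bearing nitrogen. C4-H4 breaks and C8-H4 forms. C7-C4 rises to a double bond. Two molecules result. One is acetaldehyde, whose carbonyl carbon C8 now bears the former H4 in place of C7. The other is an enamine: C4 bears the methyl group and C7 the amino group, and these two groups stand on the same side of the new double bond as drawn. The two barriers told here count from the minimum at the reactant end of the path; in this class one molecule passes through the saddle point; all at B3LYP-D3(BJ)/def2-SVP in the gas phase, the geometries and harmonic frequencies too. To the electronic barrier is added the change in zero-point energy, the energy that a molecule's vibrations keep even at absolute zero. -2.8 kcal/mol: that is the correction of this step, whose barrier is 71.4 kcal/mol in electronic energy and 68.6 kcal/mol with zero-point energy. Over 270 counted steps of the class: a median correction of -3.7 kcal/mol, -5.7 kcal/mol to -2.9 kcal/mol for four in five; this step's correction lies over that range. On a further step of the class take 3.7 kcal/mol off the electronic barrier and keep a margin of 2.0 kcal/mol: that held in at least four of five counted steps. What the median correction gives here, 67.7 kcal/mol, misses the computed 68.6 kcal/mol by 0.9 kcal/mol: inside the margin; the margin is the longer of that range's two sides from the median, so a step beyond the end nearer the median can still lie inside it.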